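The forecaster's first look goes to this drawing: `C[C:8](C)=[CH:6][CH:3]=[O:1].CO[CH:9]=[CH2:7]>>CO[C@@H:9]1[O:1][CH:3]=[CH:6][C:8](C)(C)[CH2:7]1`. I read it slowly. O1 is double-bonded to C3. C3 is joined to C6. C6 is double-bonded to C8, and C8 carries two methyl groups. In the other molecule, C7 is double-bonded to C9, and C9 carries the methoxy group.

The step drawn here, read from left to right, is a hetero-Diels-Alder reaction of a heterodiene with an alkene.

Partner A is `C[C:8](C)=[CH:6][CH:3]=[O:1]`, which bears O1, C3, C6 and C8, and partner B is `[CH2:7]=[CH:9]OC`, which bears C7 and C9.

Two bonds form: C8-C7 and O1-C9. They close a six-membered ring that contains O1. The drawn product also shifts the double bonds. C6-C3 rises to a double bond. C8-C6 drops to a single bond. C3-O1 drops to a single bond. C7-C9 drops to a single bond. That much I can read from the drawing alone.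

What could someone make of this with only the structures in hand? The forecaster reasoned that the methoxy group would push electron density onto C7. It reasoned that C7 would attack C8 and that this carbon-carbon bond would lead. The forecaster expected O1-C9 to trail, since O1 should be the poorer partner until charge had begun to build. The forecaster pictured a carbon-carbon distance on the short side and an oxygen-carbon distance that stayed long. The forecaster expected the methyl groups on C8 to push that carbon-carbon distance out a little. It also expected them to raise the barrier against the same aldehyde without them. The forecaster concluded that a step releasing energy and forming a stable ring should have an early transition state. The carbon-carbon bond would be partly formed there, and the oxygen-carbon bond would be only starting.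

Now I commit to an order of questions: geometry, then bonding, then orbitals, then energy.

Geometry comes up first. This is the exo transition state, with the reacting atoms in a ring of six. The calculation locates it as a saddle point with a single imaginary frequency of 447i cm-1.

Now the carbon-carbon bond. The optimised structure has C8-C7 measuring 2.03 Å at the transition state. The forecast of 2.10 Å for C8-C7 was 0.07 Å too long, which counts as a hit.

Then the oxygen end. Here I find O1-C9 measuring 2.31 Å. The forecast of 2.75 Å for O1-C9 was 0.44 Å too long.

I need a scale for those two distances. The finished ring supplies it, with C8-C7 measuring 1.55 Å at the product end of the path and O1-C9 measuring 1.42 Å.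

Distances are one measure, and bonding is another. By bond order is meant the Wiberg bond order in the IAO basis, by charge the IAO charge, at B3LYP-D3(BJ)/def2-SVP.

I start with the new bonds. The saddle point carries a C8-C7 bond order of 0.48 at the transition state and an O1-C9 bond order of 0.19. Inside partner A, I read a C6-C3 bond order of 1.41, a C8-C6 bond order of 1.29 and a C3-O1 bond order of 1.51. Inside partner B, I read a C7-C9 bond order of 1.40.

How far along is the step, then? Counted against the whole change, C8-C7 has made 49% of its change in bond order, and O1-C9 has made 21% of its change in bond order. On average the two forming bonds stand at 35% of their change in bond order. The blind forecast that the transition state would be early holds: the transition state is early.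

Next I look at the motion across the saddle point. Of the stretching of the two forming bonds in the imaginary mode, C8-C7 makes up 80%.

On to the orbitals of the separate molecules. Partner A has the HOMO of partner A at -6.8 eV at B3LYP-D3(BJ)/def2-SVP and the LUMO of partner A at -1.7 eV at B3LYP-D3(BJ)/def2-SVP. Partner B has the HOMO of partner B at -6.1 eV at B3LYP-D3(BJ)/def2-SVP and the LUMO of partner B at 0.7 eV at B3LYP-D3(BJ)/def2-SVP. Which pairing sits closer? The gap from the HOMO of partner B to the LUMO of partner A at B3LYP-D3(BJ)/def2-SVP, 4.4 eV, is smaller than the gap from the HOMO of partner A to the LUMO of partner B at B3LYP-D3(BJ)/def2-SVP, 7.5 eV.

Energy remains. What follows is electronic energy with zero-point energy at ωB97M-V/def2-TZVP on geometries from B3LYP-D3(BJ)/def2-SVP in the gas phase, with each barrier counted from the separated molecules, wherever nothing else is named.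

I begin with the price of reshaping the partners and the return from their contact. The 23.7 kcal/mol of electronic energy to distort partner A, the 11.6 kcal/mol of electronic energy to distort partner B and the electronic interaction energy of -19.5 kcal/mol between them add up to the barrier of 15.8 kcal/mol in electronic energy above the separated molecules at B3LYP-D3(BJ)/def2-SVP in the gas phase.

Then the balance of the whole step. From one side of the drawing to the other, the calculation arrives at a reaction energy that comes to -26.6 kcal/mol in electronic energy with zero-point energy between the separate, relaxed molecules of the two sides at ωB97M-V/def2-TZVP//B3LYP-D3(BJ)/def2-SVP in the gas phase.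

One question is left, the height of the climb. Here the calculation gives a barrier of 23.1 kcal/mol in electronic energy with zero-point energy above the separated molecules at ωB97M-V/def2-TZVP//B3LYP-D3(BJ)/def2-SVP in the gas phase. The blind forecast of 20.0 kcal/mol for the barrier in electronic energy with zero-point energy above the separated molecules at ωB97M-V/def2-TZVP//B3LYP-D3(BJ)/def2-SVP in the gas phase was 3.1 kcal/mol too low.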